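`C[C:7]1(C)[C:9](c2cccc(C#N)c2)=[CH:5][CH2:4][S:6]1(=O)=O`

We begin with what hangs on the reacting atoms. S6 carries two oxygens and is bonded to two carbons: C7, which bears two methyl groups, and C4, a methylene. Next to C7 stands C9, which bears an aryl ring with a cyano group on it, and C9 is drawn double to C5, which holds one hydrogen. The ring as drawn has five members. We write the step out: `C[C:7]1(C)[C:9](c2cccc(C#N)c2)=[CH:5][CH2:4][S:6]1(=O)=O>>C[C:7](C)=[C:9](c1cccc(C#N)c1)[CH:5]=[CH2:4].O=[S:6]=O`.

The step drawn here, read from left to right, is a cheletropic loss of sulfur dioxide from a 3-sulfolene to a diene.

Reading across the arrow, C7-S6 and C4-S6 break. C7-C9 rises to a double bond, C5-C4 rises to a double bond, and C9-C5 drops to a single bond. Do these changes come in one stage along the path, or in two? Along the path the bonds change in one stage.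

What do the carbon-sulfur distances do? The optimised structure has C7-S6 measuring 1.89 Å at the reactant end of the path and C4-S6 measuring 1.83 Å. The saddle point carries a single imaginary frequency of 299i cm-1, and next comes C7-S6 at 2.29 Å and C4-S6 at 2.38 Å at the transition state.

The charges are IAO charges and the bond orders are of Wiberg's kind, in the IAO basis. How far has each breaking bond come? We read a C7-S6 bond order of 0.34 at the transition state and a C4-S6 bond order of 0.31. Put as progress, C7-S6 has covered 54% of the way to its product bond order, and C4-S6 has covered 59% of the way to its product bond order. And the carbon skeleton? Its three bonds stand at a C7-C9 bond order of 1.27, a C5-C4 bond order of 1.41 and a C9-C5 bond order of 1.46. Where between reactant and products does this point lie? The saddle point is central.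

Where does the charge go? The sulfur starts with a charge of 1.88 e on S6 at the reactant end of the path and has a charge of 1.49 e on S6 at the transition state. On the carbons we start from a charge of -0.12 e on C7 at the reactant end of the path and arrive at a charge of 0.00 e on C7 at the transition state. The methylene end starts from a charge of -0.44 e on C4 at the reactant end of the path and arrives at a charge of -0.32 e on C4 at the transition state.

Now, how high is the pass? Here the level is B3LYP-D3(BJ)/def2-SVP in the gas phase, energies are told in free energy (harmonic, 1 M) and a barrier is measured from the reactant at its lowest located minimum, save where something else is named. In the calculation, on the geometries optimised at B3LYP-D3(BJ)/def2-SVP, the saddle point's and those of the minima on both sides, the barrier in free energy (harmonic, 1 M) above the reactant at its lowest located minimum in the gas phase comes to 18.4 kcal/mol at B3LYP-D3(BJ)/def2-SVP, 21.0 kcal/mol at B3LYP-D3(BJ)/6-31G(d), 26.4 kcal/mol at M06-2X/6-311+G(d,p) and 32.0 kcal/mol at ωB97X-D/def2-TZVP.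

And where does the step end? The calculation gives a reaction energy of -5.2 kcal/mol between the separate, relaxed molecules of the two sides, in free energy (harmonic, 1 M) at B3LYP-D3(BJ)/def2-SVP in the gas phase.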